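`C=C[C:1]#[N+:7][O-:9].COC(=O)[C:4](SC)=[CH2:6]`

The bonds to be made start at C1 and O9 of the nitrile oxide `C=C[C:1]#[N+:7][O-:9]` and end at C4 and C6 of `COC(=O)[C:4](SC)=[CH2:6]`. Two bonds form and none breaks outright. C1 carries a vinyl group and is bonded to N7, and N7 is bonded to O9. In the partner, C4 carries the methylthio group and the ester group, and C6 is a methylene end. The double bond C4-C6 can meet the two ends C1 and O9 in two ways. On the path called substituted carbon at oxygen, C1-C6 and O9-C4 are the new bonds, as in `C=C[C:1]#[N+:7][O-:9].COC(=O)[C:4](SC)=[CH2:6]>>C=C[C:1]1=[N:7][O:9][C@@:4](SC)(C(=O)OC)[CH2:6]1`. On the path called substituted carbon at carbon, C1-C4 and O9-C6 are the new bonds, as in `C=C[C:1]#[N+:7][O-:9].COC(=O)[C:4](SC)=[CH2:6]>>C=C[C:1]1=[N:7][O:9][CH2:6][C@@:4]1(SC)C(=O)OC`. Either way C4-C6 drops to a single bond and C1-N7 drops to a double bond. A five-membered ring closes, holding C1, N7, O9, C4 and C6, and the vinyl group stays outside it.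

Which pairing comes with the lower barrier, and what separates the two transition states? In both transition states the ester carbonyl group is s-trans to the double bond C4-C6, and in each the reacting atoms form a ring of five atoms. For tracing the new bonds, the bond orders are of Wiberg's kind, in the IAO basis, at B3LYP-D3(BJ)/def2-SVP.

Take the substituted carbon at oxygen path. The optimised structure has 2.17 Å for C1-C6 and 2.59 Å for O9-C4 at the transition state of the substituted carbon at oxygen path. How far have these two bonds come? On average the two forming bonds stand at 22% of their change in bond order. Now the substituted carbon at carbon path, where C1-C4 and O9-C6 are the bonds to watch. The computed structure has 2.24 Å for C1-C4 and 2.12 Å for O9-C6 at the transition state of the substituted carbon at carbon path. The same question again: on average the two forming bonds stand at 31% of their change in bond order.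

What energy does each transition state demand? What follows is electronic energy at ωB97M-V/def2-TZVP on geometries from B3LYP-D3(BJ)/def2-SVP in the gas phase wherever nothing else is named, with each barrier counted from the separated molecules. In the calculation, from the substituted carbon at carbon path to the substituted carbon at oxygen path the barrier in electronic energy above the separated molecules at ωB97M-V/def2-TZVP//B3LYP-D3(BJ)/def2-SVP in the gas phase goes down by 2.3 kcal/mol, from 10.4 kcal/mol to 8.1 kcal/mol. The substituted carbon at oxygen path is favoured over the substituted carbon at carbon path, of the paths computed.

What sets the two transition states apart? One question is how evenly each path builds its pair of bonds, and here the synchronicity at the transition state of the substituted carbon at oxygen path, 0.61, is smaller than that at the transition state of the substituted carbon at carbon path, 0.93. Which of the two new bonds has come further on each path? At the transition state of the substituted carbon at oxygen path, O9-C4 is less advanced than C1-C6. The other path gives a different answer: O9-C6 and C1-C4 are about equally far along at the transition state of the substituted carbon at carbon path. Where on the way from reactants to product do the two structures lie? The transition state is early in both paths.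

The two products differ in the atom that O9 ends up on: C4 in `C=C[C:1]1=[N:7][O:9][C@@:4](SC)(C(=O)OC)[CH2:6]1` and C6 in `C=CC1=NOC[C@@]1(SC)C(=O)OC`. How do these two rings compare in energy? The reaction energy in electronic energy between the separate, relaxed molecules of the two sides at ωB97M-V/def2-TZVP//B3LYP-D3(BJ)/def2-SVP in the gas phase on the substituted carbon at carbon path, -46.3 kcal/mol, is higher than that on the substituted carbon at oxygen path, -50.8 kcal/mol. The two transition states also stand side by side in the energies of the optimisation itself, where the barrier in electronic energy above the separated molecules at B3LYP-D3(BJ)/def2-SVP in the gas phase on the substituted carbon at oxygen path, 1.5 kcal/mol, is lower than that on the substituted carbon at carbon path, 6.2 kcal/mol.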